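A: Read the reactant `[H]/N=[C:5](/N)[C:9](C)(N)[C-:7]=[NH2+:8]` as drawn. C9 is a saturated carbon with four substituents: a methyl group, an amino group, the amidine carbon C5 and the carbon C7. C5 itself bears an imine nitrogen and an amino group. C7 is drawn with a negative formal charge and a double bond to N8, which is drawn with the positive charge and two hydrogens.

B: And the product?

A: `[H]/N=[C:5](N)\[C:7]([NH2:8])=[C:9](\C)N`. The amidine carbon now sits on C7. The bond C7-C5 forms and the bond C5-C9 breaks, so the whole amidine group moves from one carbon to its neighbour. In the drawing C7-N8 drops to a single bond, which leaves N8 as a plain amino group, and C7-C9 rises to a double bond. The formal charges are gone.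

B: What shape does the saddle point have?

A: C5, C7 and C9 form a three-membered ring at the saddle point. The bond C7-N8 lies outside that ring.

B: Where do the geometries come from?

A: The saddle point and the minima on both sides were optimised at B3LYP-D3(BJ)/def2-SVP. Every other level is a single point on those structures.

B: Then state the convention for the energies.

A: Gladly: what follows is electronic energy at B3LYP-D3(BJ)/def2-SVP in the gas phase wherever nothing else is named, with each barrier counted from the minimum at the reactant end of the path.

B: What does leaving out the dispersion term do to the barrier of this step?

A: Here, in electronic energy in the gas phase, the change from B3LYP-D3(BJ)/def2-SVP to B3LYP/def2-SVP//B3LYP-D3(BJ)/def2-SVP moves the barrier, counted from the minimum at the reactant end of the path, by 0.2 kcal/mol, which counts as about the same.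

B: And the next level?

A: For that one, in electronic energy in the gas phase, the change from B3LYP-D3(BJ)/def2-SVP to M06-2X/def2-TZVP//B3LYP-D3(BJ)/def2-SVP raises the barrier, counted from the minimum at the reactant end of the path, by 2.3 kcal/mol.

B: And the remaining one?

A: There, in electronic energy in the gas phase, the change from B3LYP-D3(BJ)/def2-SVP to ωB97M-V/def2-TZVP//B3LYP-D3(BJ)/def2-SVP raises the barrier, counted from the minimum at the reactant end of the path, by 3.7 kcal/mol.

B: How high is the barrier itself at each of the four?

A: In the calculation, keeping the structures of the saddle point and of the minima on both sides as B3LYP-D3(BJ)/def2-SVP gave them, the barrier in electronic energy above the minimum at the reactant end of the path in the gas phase is 19.5 kcal/mol at B3LYP-D3(BJ)/def2-SVP, 19.3 kcal/mol at B3LYP/def2-SVP, 21.8 kcal/mol at M06-2X/def2-TZVP and 23.2 kcal/mol at ωB97M-V/def2-TZVP.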